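`FC(F)[C@@:4]12O[C@@H:6]([CH:9]=[CH:7]1)[C:8](C(F)(F)F)=[C:3]2C(F)(F)F>>FC(F)[c:4]1o[cH:6][c:8](C(F)(F)F)[c:3]1C(F)(F)F.[CH:7]#[CH:9]`

`N#Cc1ccc([C@:4]23O[C@H:6]([CH:9]=[CH:7]2)[C:8](C(F)(F)F)=[C:3]3C(F)(F)F)cc1>>N#Cc1ccc(-[c:4]2o[cH:6][c:8](C(F)(F)F)[c:3]2C(F)(F)F)cc1.[CH:7]#[CH:9]`

The pair shown is made of two reactions of a single class: from left to right as drawn, a retro-Diels-Alder loss of an alkyne from a 7-oxanorbornadiene to a furan each time.

The single change between the two structures is the group on C4: difluoromethyl in the difluoromethyl member, 4-cyanophenyl in the 4-cyanophenyl member. On the left-hand side of both stands one bicyclic molecule. Its oxygen bridges C4 and C6, and two carbon bridges link the same atoms, one holding the C3-C8 double bond, the other the C7-C9 double bond. On the right-hand side stand two molecules: a furan, whose ring holds C4, C3, C8, C6 and the oxygen, and acetylene, made of C7 and C9.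

Two bonds break: C4-C7 and C6-C9. No pair of atoms that stands apart on the left is joined on the right. With the furan drawn in alternating bonds, C4-C3 rises to a double bond and C8-C6 rises to a double bond. C3-C8 drops to a single bond. C7-C9 rises to a triple bond.

In the difluoromethyl member, the group sits directly on C4, an atom whose bonds change: a bridgehead on the left, the furan carbon next to the oxygen on the right. In the 4-cyanophenyl member, one phenyl carbon is bonded to C4 on both sides, and the cyano group sits further off, in the para position of that ring.

The four reaction energies are computed at B3LYP-D3(BJ)/def2-SVP for the gas phase; lower means more negative or less positive, and a lower member is named only where the two differ by more than 1.0 kcal/mol; the same structures, optimised at B3LYP-D3(BJ)/def2-SVP, are used for both kinds of energy, and the harmonic frequencies come from that level; a reaction energy is, for both members, the difference between the separate, relaxed molecules of the two sides, left-hand side subtracted from right-hand side; free energy is meant at 298.15 K, with each molecule as an ideal gas at 1 atm; where one molecule becomes two, vibration is traded for the free motion of a further molecule, and the entropy so gained puts the reaction energy in free energy below the electronic one.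

In electronic energy the reaction energy of the difluoromethyl member is 18.1 kcal/mol and that of the 4-cyanophenyl member 12.3 kcal/mol; the two differ by 5.8 kcal/mol, with the 4-cyanophenyl member the lower.

Taken in free energy, the reaction energy is 2.8 kcal/mol in the difluoromethyl member's case and -1.8 kcal/mol in the 4-cyanophenyl member's; the two differ by 4.6 kcal/mol, with the 4-cyanophenyl member the lower.

Subtracting the difluoromethyl member's reaction energy from the 4-cyanophenyl member's gives the energy of a formal exchange: the 4-cyanophenyl member's reaction forwards, the difluoromethyl member's backwards.

From electronic energy to free energy, -15.3 kcal/mol is the shift of the difluoromethyl member's reaction energy and -14.1 kcal/mol that of the 4-cyanophenyl member's; with its sign, the difference is -5.8 kcal/mol before and -4.6 kcal/mol after the change, 1.2 kcal/mol apart.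

For 202 pairs from 157 reactions of the class, the median shift of a reaction energy is 15.3 kcal/mol in size, the median change of a difference 0.3 kcal/mol; eight in ten differences change by 1.3 kcal/mol or less; ranking is possible in electronic energy for 108 pairs: in free energy the ranking comes out the same in 94, opposite in none, too close to call in 14; this pair was itself counted.

On a further pair from this class, no correction is applied: the difference in electronic energy is taken over in free energy, and eight times out of ten that misses by 1.3 kcal/mol or less; the ranking is kept in 94 of 108 ranked pairs; single reaction energies are shifted at least twice as much, 15.3 kcal/mol against 0.3 kcal/mol in the median; the 1.3 kcal/mol reflects how the differences scatter, not how accurate the harmonic treatment is.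

Carried over unchanged, this pair's difference would be off by 1.2 kcal/mol, within the 1.3 kcal/mol allowed; the 4-cyanophenyl member stays the lower member, in electronic energy and in free energy.

How often such an estimate holds was counted on some computed cases of the class; for further cases it may hold less often.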